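`Fc1ccc([C@H:4]([O:1][CH:2]=[CH2:9])[CH:8]=[CH2:6])cc1`

Start with the ring of atoms in which the bonds change. Follow O1, C2, C9, C6, C8 and C4 in `Fc1ccc([C@H:4]([O:1][CH:2]=[CH2:9])[CH:8]=[CH2:6])cc1`: O1 is bonded to C2 and to C4, C2 carries a double bond to C9, and C4 carries a vinyl group, C8 and C6. What is missing to close the loop? A link between the two methylene ends, C9 and C6. At the saddle point these six reacting atoms form a ring, and its shape is a boat.

Now read the product, `Fc1ccc(/[CH:4]=[CH:8]/[CH2:6][CH2:9][CH:2]=[O:1])cc1`. C9-C6 forms. O1-C4 breaks. C2-O1 rises to a double bond, and you get the aldehyde. C4-C8 rises to a double bond next to the fluorophenyl ring. C9-C2 drops to a single bond, and C8-C6 drops to a single bond. One bond forms, one breaks, and four change their order, all in the same step.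

You now want an energy, and an energy needs a convention: barriers are counted from the reactant at its lowest located minimum; unless something else is named they are given in electronic energy, in the gas phase, at B3LYP-D3(BJ)/def2-SVP. The saddle point and the minima on both sides were optimised at B3LYP-D3(BJ)/def2-SVP; every other level is a single point on those structures.

How high is the barrier at the geometry's own level? The computed answer is a barrier in electronic energy above the reactant at its lowest located minimum at B3LYP-D3(BJ)/def2-SVP in the gas phase that comes to 27.3 kcal/mol. What do the other three levels give for the same saddle point? Take them one by one. You find a barrier in electronic energy above the reactant at its lowest located minimum at PBE0-D3(BJ)/def2-TZVP//B3LYP-D3(BJ)/def2-SVP in the gas phase that comes to 29.3 kcal/mol. Next comes a barrier in electronic energy above the reactant at its lowest located minimum at ωB97M-V/def2-TZVP//B3LYP-D3(BJ)/def2-SVP in the gas phase that comes to 35.0 kcal/mol. The list closes with a barrier in electronic energy above the reactant at its lowest located minimum at ωB97X-D/6-311+G(d,p)//B3LYP-D3(BJ)/def2-SVP in the gas phase that comes to 33.4 kcal/mol.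

And what about the energy of the whole step? At the geometry's own level the calculation finds a reaction energy in electronic energy between the separate, relaxed molecules of the two sides at B3LYP-D3(BJ)/def2-SVP in the gas phase that comes to -20.8 kcal/mol. Then there is a reaction energy in electronic energy between the separate, relaxed molecules of the two sides at PBE0-D3(BJ)/def2-TZVP//B3LYP-D3(BJ)/def2-SVP in the gas phase that comes to -22.0 kcal/mol. After that you meet a reaction energy in electronic energy between the separate, relaxed molecules of the two sides at ωB97M-V/def2-TZVP//B3LYP-D3(BJ)/def2-SVP in the gas phase that comes to -19.4 kcal/mol. The remaining value is a reaction energy in electronic energy between the separate, relaxed molecules of the two sides at ωB97X-D/6-311+G(d,p)//B3LYP-D3(BJ)/def2-SVP in the gas phase that comes to -21.9 kcal/mol.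

How far does each barrier stand from the one you began with? In electronic energy in the gas phase, the change from B3LYP-D3(BJ)/def2-SVP to PBE0-D3(BJ)/def2-TZVP//B3LYP-D3(BJ)/def2-SVP raises the barrier, counted from the reactant at its lowest located minimum, by 1.9 kcal/mol. In electronic energy in the gas phase, the change from B3LYP-D3(BJ)/def2-SVP to ωB97M-V/def2-TZVP//B3LYP-D3(BJ)/def2-SVP raises the barrier, counted from the reactant at its lowest located minimum, by 7.7 kcal/mol. In electronic energy in the gas phase, the change from B3LYP-D3(BJ)/def2-SVP to ωB97X-D/6-311+G(d,p)//B3LYP-D3(BJ)/def2-SVP raises the barrier, counted from the reactant at its lowest located minimum, by 6.0 kcal/mol.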